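`C/[N+:1]([CH2-:6])=[CH:8]/C#N.COC[C:3]#[CH:5]`

Which bonds have to be made and which broken, and between which of C8, C3, C6 and C5? Read them off the reaction as drawn: `C/[N+:1]([CH2-:6])=[CH:8]/C#N.COC[C:3]#[CH:5]>>COC[C:3]1=[CH:5][CH2:6][N:1](C)[C@@H:8]1C#N`. The step drawn here, read from left to right, is a 1,3-dipolar cycloaddition of an azomethine ylide to an alkyne.

Take the ylide on the left. N1 is its centre and carries a formal plus charge, and three groups stand on it: a methyl group, the methylene end C6, which carries a formal minus charge, and C8, joined to N1 by a double bond. What sits on C8? One hydrogen and a cyano group.

Now the alkyne, a small ether. C3 and C5 are joined by a triple bond. C5 is the terminal carbon and bears one hydrogen, while C3 bears a methoxymethyl group.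

What has to happen between these two molecules? Two bonds form: C8-C3 joins the carbon with the cyano group to the carbon with the methoxymethyl group, and C6-C5 joins the methylene end to the terminal carbon of the alkyne. C3-C5 is a triple bond on the left and a double bond on the right, and N1-C8 goes from a double bond to a single bond. Does any bond break outright? As drawn, none does: the step joins two molecules into one.

What is new in the product? A five-membered ring, closed through N1, C6, C5, C3 and C8. N1 is now a neutral ring nitrogen with its methyl group, and C6 is a ring methylene. C5 has its hydrogen and C3 its methoxymethyl group, with the ring double bond between them. C8 has its hydrogen and cyano group and is now a stereocentre, drawn with one defined configuration.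

Geometries from B3LYP-D3(BJ)/def2-SVP; on them electronic energies in the gas phase, barriers from the complex of the two partners. Counted from the separated molecules this step's barrier at M06-2X/def2-TZVP is 1.8 kcal/mol: the two first bind to a complex 5.5 kcal/mol below them, and it is from that complex that the climb to the saddle point starts; so the barriers here count from it. Between M06-2X/def2-TZVP and ωB97M-V/def2-TZVP this step's barrier moves by -0.6 kcal/mol: from 7.3 kcal/mol to 6.7 kcal/mol. Over 137 steps of the class, computed alike, that change has a median of -0.5 kcal/mol; its middle eight tenths run from -0.9 kcal/mol to -0.2 kcal/mol: this step lies inside that span. The barrier at M06-2X/def2-TZVP with the class's median added came within 0.4 kcal/mol of the barrier at ωB97M-V/def2-TZVP in eight of ten or more of these steps: allow for as much on a next step of the class. On this step itself 7.3 kcal/mol with the median added gives 6.8 kcal/mol, 0.1 kcal/mol from the 6.7 kcal/mol at ωB97M-V/def2-TZVP: within that allowance; taken as it is, the barrier at M06-2X/def2-TZVP misses that at ωB97M-V/def2-TZVP by 0.6 kcal/mol; this step is itself among the 137 steps counted.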